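The ethyl group of `CC[C@H:1]1[CH2:2][C:5](OC)=[N:3]1` sits on C1, a ring carbon that also bears one hydrogen and is a stereocentre as drawn, and the methoxy group sits on C5. The reaction as drawn is `CC[C@H:1]1[CH2:2][C:5](OC)=[N:3]1>>CC/[CH:1]=[N:3]/[C:5](OC)=[CH2:2]`. As drawn, from left to right, this step is a four-electron ring opening of a 1-azetine. The reactant is a four-membered ring, and its atoms run in the sequence C1, C2, C5, N3 and back to C1. C1 is bonded to C2 and to N3 and carries the ethyl group outside the ring. C2 is a methylene carbon with two hydrogens, placed between C1 and C5. C5 carries the methoxy group through its oxygen and has a double bond to N3. N3 bears neither a hydrogen nor a substituent, and its two ring neighbours are C5 and C1. The ethyl group therefore stands on a saturated ring carbon next to nitrogen, and the methoxy group stands on a ring atom of the double bond. Four bonds change, and all four lie in the ring. C2-C1 breaks, so the ring opens. C2-C5 rises to a double bond. N3-C1 rises to a double bond. C5-N3 drops to a single bond. The ethyl and methoxy groups keep their places on C1 and C5. In the open chain `CC/[CH:1]=[N:3]/[C:5](OC)=[CH2:2]`, C2 is a terminal methylene carbon, C1 is no longer a stereocentre, and the double bond between C1 and N3 is drawn with the ethyl group and C5 trans. Barriers from the reactant at its lowest located minimum, in electronic energy, in the gas phase, on geometries optimised at B3LYP-D3(BJ)/def2-SVP. Between B3LYP-D3(BJ)/def2-SVP and B3LYP-D3(BJ)/def2-TZVP this step's barrier moves by -1.5 kcal/mol: from 34.5 kcal/mol to 33.0 kcal/mol. Of its class 328 steps are computed alike: for them that move has a median of -1.3 kcal/mol, and eight of ten lie between -1.7 kcal/mol and -0.7 kcal/mol: this step lies inside that span. A next step of this class computed alike: its barrier at B3LYP-D3(BJ)/def2-SVP plus the class's median, give or take 0.6 kcal/mol, is what to expect at B3LYP-D3(BJ)/def2-TZVP: it held in eight of ten or more of these steps. Held against this step: the sum, 33.2 kcal/mol, lies 0.2 kcal/mol from the barrier at B3LYP-D3(BJ)/def2-TZVP, 33.0 kcal/mol: inside the allowance.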